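The forecaster pictured both carbon-sulfur bonds of this five-membered ring stretching in one event. Take the labels from the drawing and follow along with me: `CC(=O)c1ccc([C:1]2=[CH:4][CH2:5][S:9](=O)(=O)[CH2:8]2)cc1`. The ring holds C1, C4, C5, S9 and C8. C1 and C4 share the ring double bond, C1 carries the aryl ring with its para acetyl group, and S9 carries two oxygens and sits between C5 and C8.

The step drawn here, read from left to right, is a cheletropic loss of sulfur dioxide from a 3-sulfolene to a diene.

What has to change? C5-S9 breaks and C8-S9 breaks. C1-C8 rises to a double bond, C5-C4 rises to a double bond, and C4-C1 drops to a single bond. You end with the diene `C=CC(=C)c1ccc(C(C)=O)cc1` and a free sulfur dioxide.

Now put yourself in the forecaster's chair, with no computer at hand. How high should the barrier be? The forecaster reasoned that the aryl group on C1 would extend the conjugation of the forming diene. It concluded that this would trim the barrier slightly.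

Where should the transition state lie along the path? The forecaster argued that trading two bonds to sulfur for the new pi bonds would be uphill in electronic energy. From that balance the forecaster concluded that the transition state would be late.

And what about the two bonds to sulfur? Both were expected to be stretched well beyond their normal length at the saddle point. The forecaster reasoned that stretching C8-S9 would place developing electron density on C8, right beside the aryl-bearing C1. It expected C8-S9 to end up the longer of the two.

Now you can open the calculation. Energies are given in electronic energy at ωB97M-V/def2-TZVP//B3LYP-D3(BJ)/def2-SVP in the gas phase, unless something else is named, and a barrier is counted from the minimum at the reactant end of the path.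

How high is the climb? The calculation gives a barrier of 33.6 kcal/mol in electronic energy above the minimum at the reactant end of the path at ωB97M-V/def2-TZVP//B3LYP-D3(BJ)/def2-SVP in the gas phase. The blind forecast of 34.0 kcal/mol for the barrier in electronic energy above the minimum at the reactant end of the path at ωB97M-V/def2-TZVP//B3LYP-D3(BJ)/def2-SVP in the gas phase came out 0.4 kcal/mol too high, which counts as a hit. The energy balance of the whole step comes to a 14.7 kcal/mol reaction energy in electronic energy between the minima at the two ends of the path at ωB97M-V/def2-TZVP//B3LYP-D3(BJ)/def2-SVP in the gas phase.

Next, look at the geometry, and begin at the start of the path. The two bonds to sulfur are equal there, with C5-S9 measuring 1.84 Å at the reactant end of the path and C8-S9 measuring 1.84 Å. What do you find at the saddle point? The optimised structure has C5-S9 measuring 2.42 Å at the transition state. The forecast of 2.40 Å for C5-S9 came out 0.02 Å too short, which counts as a hit. Its partner on the other side of the sulfur comes in with C8-S9 measuring 2.18 Å. The forecast of 2.50 Å for C8-S9 came out 0.32 Å too long. The expectation that C8-S9 would be the longer of the two bonds does not hold: it is the shorter.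

Lengths are one view of the saddle point, and the electrons give you another. Bond orders are Wiberg bond orders in the IAO basis and charges are IAO charges, at B3LYP-D3(BJ)/def2-SVP. For the two bonds to sulfur, you read a C5-S9 bond order of 0.29 at the transition state and a C8-S9 bond order of 0.43. And the carbon chain that becomes the diene? It shows a C5-C4 bond order of 1.44, a C1-C8 bond order of 1.29 and a C4-C1 bond order of 1.42. What happens on the sulfur itself? The calculation has a charge of 1.92 e on S9 at the reactant end of the path, and then a charge of 1.53 e on S9 at the transition state.

How far have the breaking bonds come by this point? C5-S9 stands at 61% of its change in bond order, and C8-S9 stands at 46% of its change in bond order. The two breaking bonds have made 53% of their change in bond order on average, and the step has a synchronicity of 0.86 at the transition state. The blind forecast that the transition state would be late does not hold: the transition state is central.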